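At the reactant end of the path stand the two partners, and a synthetic chemist starts by drawing them out. The step as drawn is `COC(=O)C[N+:9](=[CH2:8])[O-:7].CC(=O)O[CH:5]=[CH2:4]>>COC(=O)C[N:9]1[CH2:8][CH2:4][C@@H:5](OC(C)=O)[O:7]1`. As drawn, from left to right, this step is a 1,3-dipolar cycloaddition of a nitrone to an alkene.

Take the nitrone first. N9 sits in the middle of the three-atom unit: it carries the positive formal charge, it is double-bonded to C8, a methylene end, and it is single-bonded to O7, which carries the negative formal charge. N9 also holds a side chain, a methylene carrying the ester group, and that chain goes through the step untouched. Now the alkene. C4 is its bare methylene end, and C5 is the carbon that bears the acetoxy group. That group stays on C5 in the product.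

Reading across the arrow, two bonds form: C8-C4 joins the two carbon ends, and O7-C5 joins the nitrone oxygen to the carbon with the acetoxy group. C8-N9 drops to a single bond, and C4-C5 drops to a single bond. The formal charges on N9 and O7 are gone in the product, where N9, C8, C4, C5 and O7 make up a five-membered ring. The path followed here passes through the exo transition state.

The questions are plain ones, and they come up one at a time along the path. Energy and bond order are the two gauges. Energies are given in electronic energy at B3LYP-D3(BJ)/def2-SVP in the gas phase and a barrier is counted from the complex of the two partners, unless something else is named. Bond orders are Wiberg bond orders in the IAO basis.

Start with the gap between C8 and C4 and the gap between O7 and C5, the two contacts that must become bonds: once 24% of the stretch of the path in which the bonds change lies behind, the electronic energy at B3LYP-D3(BJ)/def2-SVP in the gas phase has come to 10.2 kcal/mol above the complex of the two partners; C8-C4 measures 2.49 Å (bond order 0.14), O7-C5 measures 2.39 Å (0.12).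

Where does the transition state lie? The transition state comes at 45% of the stretch of the path in which the bonds change. How far have the two new bonds come there? Early or late is judged here by the bond orders: on average the two forming bonds have come 34% of their way at the transition state (early under 40%, late over 60%), which makes it early; the place on the way, in per cent of the stretch, is a second measure. How high is the barrier? The calculation finds a 13.7 kcal/mol barrier in electronic energy above the complex of the two partners at B3LYP-D3(BJ)/def2-SVP in the gas phase. Beside it stands a 15.6 kcal/mol barrier in electronic energy above the complex of the two partners at ωB97M-V/def2-TZVP//B3LYP-D3(BJ)/def2-SVP in the gas phase. Along the path the bonds change in one stage.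

Now look again at C8 with C4 and at O7 with C5: once 75% of the stretch of the path in which the bonds change lies behind, the electronic energy at B3LYP-D3(BJ)/def2-SVP in the gas phase has come to 2.7 kcal/mol below the complex of the two partners; C8-C4 measures 1.71 Å (bond order 0.86), O7-C5 measures 1.90 Å (0.63).

At 75% of that stretch the path is not yet at its end: the energy there lies 25.9 kcal/mol above the minimum at the product end of the path. For the whole step the calculation gives a reaction energy that comes to -28.6 kcal/mol in electronic energy between the minima at the two ends of the path at B3LYP-D3(BJ)/def2-SVP in the gas phase.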